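Let us start with what is on the board: `C[C:3](=[CH2:7])[O:4][CH2:2]/[CH:5]=[CH:8]/c1cccc(Cl)c1>>C[C:3]([CH2:7][C@@H:8](c1cccc(Cl)c1)[CH:5]=[CH2:2])=[O:4]`. On the left, C3 carries the methyl group and O4, and its double bond runs to the methylene end C7. O4 links to the methylene carbon C2, C2 is joined to C5, and C5 is double-bonded to C8, which bears the chlorophenyl ring. Reading across to the right, C7-C8 forms and O4-C2 breaks. C3-O4 rises to a double bond, and so does C2-C5, while C7-C3 and C5-C8 each drop to a single bond. The step drawn here, read from left to right, is a Claisen-type [3,3]-sigmatropic rearrangement of an allyl vinyl or allyl aryl ether, sulfide or amine. In the calculation, the reacting atoms at the saddle point form a ring of six atoms, in a chair.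

How high is that saddle point, and what happens to its height as we change the kind of energy or the level? What follows is electronic energy at ωB97M-V/def2-TZVP on geometries from B3LYP-D3(BJ)/def2-SVP in the gas phase, with each barrier counted from the reactant at its lowest located minimum, wherever nothing else is named. The climb comes out as a 32.7 kcal/mol barrier at ωB97M-V/def2-TZVP//B3LYP-D3(BJ)/def2-SVP in the gas phase, in electronic energy, above the reactant at its lowest located minimum.

Now we walk through the kinds of energy. Zero-point energy brings us to a 31.3 kcal/mol barrier at ωB97M-V/def2-TZVP//B3LYP-D3(BJ)/def2-SVP in the gas phase, in electronic energy with zero-point energy, above the reactant at its lowest located minimum. Enthalpy is the next stop, with a 30.9 kcal/mol barrier at ωB97M-V/def2-TZVP//B3LYP-D3(BJ)/def2-SVP in the gas phase, in enthalpy, above the reactant at its lowest located minimum. Then comes free energy in its harmonic form, and there we have a 32.7 kcal/mol barrier at ωB97M-V/def2-TZVP//B3LYP-D3(BJ)/def2-SVP in the gas phase, in free energy (harmonic, 1 atm), above the reactant at its lowest located minimum.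

The treatment of low modes after Grimme gives each vibration an entropy between that of a harmonic oscillator and that of a free rotor, the softer the vibration the closer to the rotor, while zero-point energy and enthalpy stay harmonic. Treated that way, the saddle point stands at a 32.1 kcal/mol barrier at ωB97M-V/def2-TZVP//B3LYP-D3(BJ)/def2-SVP in the gas phase, in free energy (low modes after Grimme, 1 atm), above the reactant at its lowest located minimum.

The standard state comes next. In the harmonic treatment we write a 32.7 kcal/mol barrier at ωB97M-V/def2-TZVP//B3LYP-D3(BJ)/def2-SVP in the gas phase, in free energy (harmonic, 1 M), above the reactant at its lowest located minimum. With the low modes after Grimme, we write a 32.1 kcal/mol barrier at ωB97M-V/def2-TZVP//B3LYP-D3(BJ)/def2-SVP in the gas phase, in free energy (low modes after Grimme, 1 M), above the reactant at its lowest located minimum.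

Now we keep the geometries and change the level. Side by side, the barrier in electronic energy above the reactant at its lowest located minimum in the gas phase, always with the saddle point and the minima on both sides as optimised at B3LYP-D3(BJ)/def2-SVP, comes to 27.5 kcal/mol at B3LYP-D3(BJ)/def2-SVP, 32.7 kcal/mol at M06-2X/6-311+G(d,p), 33.8 kcal/mol at M06-2X/6-31G(d), 34.2 kcal/mol at M06-2X/def2-TZVP and 32.7 kcal/mol at ωB97M-V/def2-TZVP. Taking the geometries' own level as our reference, going from B3LYP-D3(BJ)/def2-SVP to M06-2X/6-311+G(d,p)//B3LYP-D3(BJ)/def2-SVP, in electronic energy in the gas phase, raises the barrier, counted from the reactant at its lowest located minimum, by 5.2 kcal/mol. Likewise, going from B3LYP-D3(BJ)/def2-SVP to M06-2X/6-31G(d)//B3LYP-D3(BJ)/def2-SVP, in electronic energy in the gas phase, raises the barrier, counted from the reactant at its lowest located minimum, by 6.3 kcal/mol. And going from B3LYP-D3(BJ)/def2-SVP to M06-2X/def2-TZVP//B3LYP-D3(BJ)/def2-SVP, in electronic energy in the gas phase, raises the barrier, counted from the reactant at its lowest located minimum, by 6.7 kcal/mol.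

Where does the step lead? The step has a reaction energy of -16.3 kcal/mol at B3LYP-D3(BJ)/def2-SVP in the gas phase, in electronic energy, between the minima at the two ends of the path. It also has a reaction energy of -19.0 kcal/mol at ωB97M-V/def2-TZVP//B3LYP-D3(BJ)/def2-SVP in the gas phase, in electronic energy, between the minima at the two ends of the path.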